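`O=[C:1]1[CH:5]=[CH:9][C@@:4]1(F)Cc1ccccc1`

A carbonyl oxygen sits on C1, and fluorine and a benzyl group sit on the neighbouring ring atom C4, in the reaction drawn with its labels as `O=[C:1]1[CH:5]=[CH:9][C@@:4]1(F)Cc1ccccc1>>O=[C:1]=[CH:5]/[CH:9]=[C:4](/F)Cc1ccccc1`. As drawn, from left to right, this step is an electrocyclic ring opening of a cyclobutenone to a vinylketene. The reactant, `O=[C:1]1[CH:5]=[CH:9][C@@:4]1(F)Cc1ccccc1`, is a ring of four carbon atoms: C1, C5, C9 and C4 in that sequence, closed by the bond from C4 back to C1. C5 and C9 each carry one hydrogen and are joined by the ring's double bond; C5 stands next to the carbonyl carbon and C9 next to the substituted carbon. C4 carries no hydrogen. With C1, C9, fluorine and the methylene of the benzyl group on it, C4 is a stereocentre, and its configuration is drawn. The phenyl group stands one methylene away from C4 and takes no part in the bond changes. One bond breaks in this step: C1-C4, the single bond between the carbonyl carbon and the carbon bearing fluorine. That break opens the ring. The other three changes are changes of order along the chain that remains. C1-C5 rises to a double bond, C5-C9 drops to a single bond, and C9-C4 rises to a double bond. No new connection between atoms forms, and the carbon-oxygen bond at C1 stays as drawn. The product, `O=[C:1]=[CH:5]/[CH:9]=[C:4](/F)Cc1ccccc1`, is an open chain: C1 now bears the oxygen and C5, each through a double bond, as the ketene unit; C4 is now an alkene carbon bearing fluorine and the benzyl group, with fluorine drawn trans to C5 across C9-C4, and the stereocentre is gone. Both barriers are electronic energies in the gas phase, counted from the reactant at its lowest located minimum, on geometries from B3LYP-D3(BJ)/def2-SVP. -0.8 kcal/mol: by so much this step's barrier moves from B3LYP-D3(BJ)/def2-SVP, 24.8 kcal/mol, to B3LYP-D3(BJ)/def2-TZVP, 24.0 kcal/mol. Its class, 578 steps computed alike, has a median of -1.3 kcal/mol for that change, with eight of ten from -2.1 kcal/mol to -0.7 kcal/mol: this step lies inside that span. What to allow for on a next step of this class computed alike: 0.8 kcal/mol around the barrier at B3LYP-D3(BJ)/def2-SVP with the class's median added, as in eight of ten or more of these steps. This step's own sum, 23.5 kcal/mol, misses its barrier at B3LYP-D3(BJ)/def2-TZVP by 0.5 kcal/mol: within the allowance.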